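We put the step on the board: `O=[C:4]1[C:9](=[O:2])[O:1][C:3](C(F)(F)F)=[C:8]1C1CC1>>[O+:2]#[C-:9].O=[C:4]=[C:8](C1CC1)[C:3](C(F)(F)F)=[O:1]`. The forecaster reasoned that C9 would release both of its ring bonds at once and leave the rest of the ring as an alpha-oxoketene. As drawn, from left to right, this step is a loss of carbon monoxide from a furan-2,3-dione to an alpha-oxoketene.

Let us read the drawing slowly. The reactant is a five-membered ring with two adjacent carbonyl groups. The trifluoromethyl group sits on C3 and the cyclopropyl group on C8. The bonds O1-C9 and C9-C4 break, and C9 departs with O2 as carbon monoxide. O1-C3 rises to a double bond, C4-C8 rises to a double bond, and C8-C3 drops to a single bond.

What would such a step cost? The forecaster argued that nothing would be transferred and that no new bond would form between the fragments. It reasoned that the barrier would simply be the price of stretching two ring bonds while the departing fragment would acquire its triple bond and the residue its ketene and ketone pi bonds. The substituents should help. The trifluoromethyl group was thought to withdraw electron density and, mistakenly, to make the emerging ketone at C3 comfortable; such withdrawal in fact destabilizes a ketone carbonyl. The cyclopropyl group on C8 was expected to stabilize the developing ketene by donating into the cumulated system, which is probably mistaken, since that carbon of a ketene is already electron-rich. From these terms the forecaster judged the height of the barrier.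

Then comes the question of which bond goes further. The forecaster expected C9-C4 to be broken first and furthest because cleaving it would create the ketene with its linear cumulene. O1-C9 should stay shorter at the transition state and keep some ester-like character until the carbon monoxide departed. The forecaster reasoned that one bond far along and the other only beginning would make a central transition state overall.

Now we turn to the calculation, and we begin with its terms. The level is ωB97X-D/def2-SVP//B3LYP-D3(BJ)/def2-SVP in the gas phase and the energies are given in electronic energy, unless something else is named; a barrier is counted from the minimum at the reactant end of the path.

For the climb from the ring to the saddle point, on the geometries optimised at B3LYP-D3(BJ)/def2-SVP, the saddle point's and those of the minima on both sides, the barrier in electronic energy above the minimum at the reactant end of the path in the gas phase comes to 26.7 kcal/mol at B3LYP-D3(BJ)/def2-SVP, 25.3 kcal/mol at B3LYP-D3(BJ)/6-31G(d), 25.6 kcal/mol at M06-2X/6-311+G(d,p), 29.2 kcal/mol at ωB97X-D/def2-TZVP and 32.3 kcal/mol at ωB97X-D/def2-SVP. The blind forecast of 31.0 kcal/mol for the barrier in electronic energy above the minimum at the reactant end of the path at ωB97X-D/def2-SVP//B3LYP-D3(BJ)/def2-SVP in the gas phase came out 1.3 kcal/mol too low, which counts as a hit. Next on the board stands a reaction energy in electronic energy between the minima at the two ends of the path at ωB97X-D/def2-SVP//B3LYP-D3(BJ)/def2-SVP in the gas phase that comes to 17.6 kcal/mol.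

We go on to the geometry of the two bonds that break. The ring carbon C9 starts with O1-C9 at 1.39 Å at the reactant end of the path and C9-C4 at 1.56 Å. Moving along the path, the optimised structure has O1-C9 at 2.10 Å at the transition state. The forecast of 1.55 Å for O1-C9 came out 0.55 Å too short. The other ring bond of C9 comes next, with C9-C4 at 2.03 Å. The forecast of 2.10 Å for C9-C4 came out 0.07 Å too long, which counts as a hit.

Before we look at the electrons, we fix what our words mean. Bond orders are Wiberg bond orders in the IAO basis and charges are IAO charges, at B3LYP-D3(BJ)/def2-SVP. How does the charge move around the three atoms at the break? On C9 the calculation has 0.47 e on C9 at the reactant end of the path, and then 0.30 e on C9 at the transition state. O1 carries -0.30 e on O1 at the reactant end of the path, and then -0.39 e on O1 at the transition state. C4 carries 0.30 e on C4 at the reactant end of the path, and then 0.42 e on C4 at the transition state.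

We look at the bonds themselves now. The bond order of C9-C4 at the transition state, 0.39, is larger than that of O1-C9, 0.22. In the rest of the ring we find an O1-C3 bond order of 1.61 at the transition state, a C4-C8 bond order of 1.38 and a C8-C3 bond order of 1.23. The departing fragment has a C9-O2 bond order of 2.42.

What does the whole path look like, and where on it does the saddle point stand? The path has a single stage. O1-C9 has covered 78% of the way to its product bond order at the transition state. C9-C4 has covered 55% of the way to its product bond order. Along the path C9-C4 lags behind O1-C9. The forecast that C9-C4 would be broken first and furthest does not hold. On average the two breaking bonds stand at 67% of their change in bond order at the transition state. The blind forecast that the transition state would be central does not hold: the transition state is late. On the same geometries the more reliable ωB97M-V/def2-TZVP gives this step a barrier of 27.0 kcal/mol and a reaction energy of +9.2 kcal/mol.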